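Student: For `c1coc([C:1]2=[CH:8][CH2:6][CH2:9]2)n1>>c1coc([C:1]([CH:8]=[CH2:6])=[CH2:9])n1`, which bonds have to be made and broken, and how high is the barrier of this step?

Tutor: Take the bonds by their labels. C9-C6 has to break, and no bond forms between atoms that were apart in the reactant. C9-C1, C8-C6 and C1-C8 each change their order. As drawn, from left to right, this step is an electrocyclic ring opening of a cyclobutene.

Look at the reactant as drawn. Its four-membered ring holds four carbons: going round, C1 is joined to C8, C8 to C6, C6 to C9, and C9 back to C1. The double bond of the ring joins C1 and C8, and the other three ring bonds are single. C1 carries no hydrogen. Its substituent is an oxazole ring, a five-membered ring of one oxygen, one nitrogen and three carbons, attached through the carbon that stands between the oxygen and the nitrogen. C8 carries one hydrogen. C6 and C9 are methylene carbons with two hydrogens each, and neither carries a substituent.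

Now the changes. C9-C6 breaks, and the four-membered ring opens. C9-C1 rises to a double bond. C8-C6 rises to a double bond. C1-C8 drops to a single bond. No hydrogen changes its carbon, and the oxazole ring is the same on both sides of the arrow.

The product is an open chain of four carbons with a double bond at each end and the oxazole ring on C1, and C9 and C6 are its two methylene ends.

Counted from the reactant at its lowest located minimum: electronic energies, gas phase, geometries from B3LYP-D3(BJ)/def2-SVP throughout. -2.1 kcal/mol: by so much this step's barrier moves from B3LYP-D3(BJ)/def2-SVP, 35.7 kcal/mol, to B3LYP-D3(BJ)/def2-TZVP, 33.6 kcal/mol. Over 208 steps of the class, computed alike, that change has a median of -2.1 kcal/mol; its middle eight tenths run from -2.4 kcal/mol to -1.6 kcal/mol: this step lies inside that span. A next step of this class computed alike: its barrier at B3LYP-D3(BJ)/def2-SVP plus the class's median, give or take 0.5 kcal/mol, is what to expect at B3LYP-D3(BJ)/def2-TZVP: it held in eight of ten or more of these steps. Held against this step: the sum, 33.6 kcal/mol, lies 0.0 kcal/mol from the barrier at B3LYP-D3(BJ)/def2-TZVP, 33.6 kcal/mol: inside the allowance.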